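In the reaction `CN(C)C(=O)[C:2]1=[CH:1][C@@H:4]2[C:9](C)=[CH:10][C@H:7]1[C:8](=O)[O:5]2>>CN(C)C(=O)[c:2]1[cH:7][cH:10][c:9](C)[cH:4][cH:1]1.O=[C:8]=[O:5]`, the dimethylamide group sits on C2 and a methyl group sits on C9, while the carbonyl carbon C8 and the ring oxygen O5 make up the ester link. C2 is joined by a double bond to C1, which bears a hydrogen, and C9 is joined by a double bond to C10, which also bears a hydrogen. C4 and C7 are the two bridgehead carbons, each with one hydrogen: C4 is bonded to C1, C9 and O5, and C7 is bonded to C2, C10 and C8. The dimethylamide group therefore stands one bond from C7, and the methyl group stands one bond from C4. The reactant is a bicyclic lactone: a six-membered carbocycle spanned at opposite corners by a two-atom ester bridge. No atom bears a formal charge on either side of the arrow.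

Reading across the arrow, the reactant splits into two molecules, and two bonds break in the same step: C7-C8 breaks and C4-O5 breaks. C8 leaves with both of its oxygens as carbon dioxide. The six carbons C1, C2, C4, C7, C9 and C10 stay bonded to one another and end as a benzene ring, with the dimethylamide group and the methyl group para to each other. The hydrogens on C4 and C7 stay on those atoms, and both substituents pass through unchanged. How high is the barrier to this loss of carbon dioxide?

No structure was relaxed in a solvent: each number there rests on single points at the gas-phase geometries and is set against the gas phase; energies are electronic, at B3LYP-D3(BJ)/def2-SVP, the barrier counted from the minimum at the reactant end of the path; 0.5 kcal/mol or less counts as about the same. For this fragmentation of the bicycle, the calculation finds a barrier of 15.5 kcal/mol in the gas phase. In acetonitrile the conductor-like model lowers the barrier by 1.3 kcal/mol and SMD lowers it by 1.2 kcal/mol. In toluene the conductor-like model lowers the barrier by 0.7 kcal/mol and SMD lowers it by 0.6 kcal/mol. In the conductor-like model the barrier comes out 0.6 kcal/mol lower in acetonitrile than in toluene. Charges are IAO charges. The labelled atoms are, as drawn, the six ring carbons C1, C2, C4, C7, C9 and C10, the ester carbon C8 and the ring oxygen O5; at them C7-C8 and C4-O5 break, and C7-C10, C7-C2, C9-C4, C4-C1, O5-C8, C10-C9 and C2-C1 change their bond order. Signs aside, the labelled atoms bear about as much charge at the transition state as at the reactant end of the path. In every 100 steps computed alike whose labelled atoms bear about as much charge, signs aside, at the transition state, acetonitrile in the conductor-like model lowers the barrier in 46, raises it in 18 and leaves it about the same in 36: this step belongs to the 46 with the lower barrier; in SMD acetonitrile lowers this step's barrier.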